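`C[C@H:2]1[CH:5]=[C:4](F)[CH2:8][S:1]1(=O)=O>>C/[CH:2]=[CH:5]\[C:4](F)=[CH2:8].O=[S:1]=O`

`C[C@H:2]1[CH:5]=[C:4](c2ccc([N+](=O)[O-])cc2)[CH2:8][S:1]1(=O)=O>>C/[CH:2]=[CH:5]\[C:4](c1ccc([N+](=O)[O-])cc1)=[CH2:8].O=[S:1]=O`

The two reactions shown share their class: either one, taken from left to right as drawn, is a cheletropic loss of sulfur dioxide from a 3-sulfolene to a diene.

Single change between the two structures: the fluoro member has a fluorine atom on C4, and the 4-nitrophenyl member has a 4-nitrophenyl group there. Left-hand side of each reaction: one molecule, a five-membered ring holding a sulfur atom. Round the ring: S1, C2 with its methyl group, C5, C4, C8, and back to S1, with the double bond drawn between C5 and C4 and two oxygen atoms on S1. Right-hand side: two separate molecules, an open-chain diene made of C2, C5, C4 and C8 in that order, and sulfur dioxide, which holds S1. The bond changes are the same for both members. C2-S1 breaks and C8-S1 breaks, and the ring is gone. C2-C5 rises to a double bond, C4-C8 rises to a double bond, and C5-C4 drops to a single bond. No pair of atoms has a bond on the right-hand side that it lacks on the left. Now the changed group: on the left-hand side it sits on C4, a carbon of the ring double bond; on the right-hand side it sits on C4 again, an inner carbon of the diene. C4 is an end of both C5-C4 and C4-C8, so the group stands on an atom whose bonds change. It is also next to C8, one of the two carbons bonded to S1 on the left-hand side; C2, the other one, is two bonds from C4.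

Lower means further towards the negative; at 1.0 kcal/mol or less apart, two reaction energies are too close to call; neither the level nor the medium changes: each number is a reaction energy at B3LYP-D3(BJ)/def2-SVP in the gas phase; the structures of reactants and products were optimised once, at B3LYP-D3(BJ)/def2-SVP, and their harmonic frequencies come from that level too; right-hand side less left-hand side, taken between the separate, relaxed molecules of the two sides: that is either member's reaction energy; zero-point correction means adding, for each molecule, the energy that its harmonic vibrations keep at absolute zero.

The reaction energies in electronic energy are 5.5 kcal/mol (the fluoro member) and 11.3 kcal/mol (the 4-nitrophenyl member), so that the fluoro member lies 5.8 kcal/mol lower.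

For the reaction energy in the zero-point-corrected energy the calculation returns 1.8 kcal/mol for the fluoro member and 7.7 kcal/mol for the 4-nitrophenyl member; the fluoro member's reaction energy is the lower of the two, by 5.9 kcal/mol.

The 4-nitrophenyl member's reaction energy less the fluoro member's equals the energy of an exchange on paper, in which the 4-nitrophenyl member's reaction runs forwards and the fluoro member's backwards.

As the kind of energy changes, the fluoro member's reaction energy shifts by -3.7 kcal/mol, the 4-nitrophenyl member's by -3.6 kcal/mol; that takes the difference from +5.8 kcal/mol to +5.9 kcal/mol: a change of 0.1 kcal/mol.

The count for this class covers 406 pairs built from 286 reactions: the median sizes are 3.5 kcal/mol for the shift of a reaction energy and 0.2 kcal/mol for the change of a difference; in eight pairs out of ten the change stays at 0.3 kcal/mol or less; a lower member is named in electronic energy in 299 pairs; in the zero-point-corrected energy that member stays lower in 292, gives way in none, and the call is too close in 7; the pairs counted for the class include this pair.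

For one more pair from the class, carry the difference in electronic energy over unchanged; eight times out of ten the difference in the zero-point-corrected energy lies within 0.3 kcal/mol of that; in 292 of the 299 ranked pairs the lower member stays the same; single reaction energies are shifted at least twice as much, 3.5 kcal/mol against 0.2 kcal/mol in the median; agreement between the two settings is counted; the accuracy of the harmonic treatment is a separate matter.

Held against that rule, this pair's difference changes by 0.1 kcal/mol, within the rule's 0.3 kcal/mol; the ranking is the same both times: the fluoro member lies lower in electronic energy and in the zero-point-corrected energy.

How often such an estimate holds was counted on some computed cases of the class; for further cases it may hold less often.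

The electronic reaction energies are better taken from ωB97M-V/def2-TZVP, which on the same geometries gives +15.7 kcal/mol for the fluoro member and +19.4 kcal/mol for the 4-nitrophenyl member.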